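I start with what is drawn. One partner is `OC[NH2:8]`: N8 is an amino nitrogen, it carries H8 and one further hydrogen, and it sits on a methylene carbon that also bears a hydroxyl group. The other partner is `C[NH+:1](C)[O-:2]`: N1 has two methyl groups, the hydrogen H1 and the oxygen O2. N1 is drawn with a positive formal charge and O2 with a negative one. O2 has no hydrogen at this end.

Now the products. The first is `OC[NH2:8]`, the same amino alcohol, but the hydrogen on N8 is now H1. The second is `C[N:1](C)[OH:2]`, where O2 carries the former H8 and both formal charges are gone. So the amine comes out as it went in, with one hydrogen swapped, and the other partner has its hydrogen on oxygen.

I list the bonds. N8-H1 forms. O2-H8 forms. H1-N1 breaks. N8-H8 breaks. That makes four changes, two hydrogens on the move. I trace the ring of reacting atoms: N1, O2, H8, N8, H1, and round to N1 again. Five atoms.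

My questions. Where on the path does the transition state lie? How high is it? Do the two hydrogens travel as a pair, or does one go and then the other?

I fix the conventions once. For the energies, the level is B3LYP-D3(BJ)/def2-SVP in the gas phase and the energies are given in electronic energy, unless something else is named; a barrier is counted from the complex of the two partners. For the bonding, bond orders are Wiberg bond orders in the IAO basis and charges are IAO charges.

I walk the path from the reactant end. I stop on the climb and look at the two contacts, H1 toward N8 and H8 toward O2, and at the two bonds that still hold these hydrogens. The calculation gives that at 25% of the stretch of the path in which the bonds change the electronic energy at B3LYP-D3(BJ)/def2-SVP in the gas phase is 4.5 kcal/mol above the complex of the two partners, with N8-H1 at 1.66 Å (bond order 0.17), O2-H8 at 1.53 Å (0.19), H1-N1 at 1.08 Å (0.70), N8-H8 at 1.07 Å (0.72).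

Next I want the top. As for its place, the transition state comes at 42% of the stretch of the path in which the bonds change. For its height, the calculation gives a barrier of 10.5 kcal/mol in electronic energy above the complex of the two partners at B3LYP-D3(BJ)/def2-SVP in the gas phase. On the same geometries, the second level gives a barrier of 15.4 kcal/mol in electronic energy above the complex of the two partners at ωB97M-V/def2-TZVP//B3LYP-D3(BJ)/def2-SVP in the gas phase.

I step past the top and look at the same four distances again. What matters to me here is where each hydrogen stands between its two heavy atoms. The calculation gives that at 48% of the stretch of the path in which the bonds change the electronic energy at B3LYP-D3(BJ)/def2-SVP in the gas phase is 7.7 kcal/mol above the complex of the two partners, with N8-H1 at 1.28 Å (bond order 0.52), O2-H8 at 1.16 Å (0.52), H1-N1 at 1.34 Å (0.38), N8-H8 at 1.36 Å (0.37).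

That leaves the question of the sequence. I take the pair that meets at N8, the bond it gives up and the bond it takes on. By the calculation, along the path N8-H8 and N8-H1 change together. Then I take H8 alone, between N8 and O2. By the calculation, along the path O2-H8 and N8-H8 change together.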